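Groups on the reacting atoms, read off `C=C/[CH:1]=[N+:2](/C)[O-:8].COC[N:5]=[CH2:4]>>C=C[C@@H:1]1[N:2](C)[O:8][N:5](COC)[CH2:4]1`: C1 carries a vinyl group and one hydrogen and is doubly bonded to N2, while N2 carries a methyl group and O8, with a formal plus on N2 and a formal minus on O8. On the other partner, C4 is a methylene end doubly bonded to N5, and N5 carries a methoxymethyl group. The step drawn here, read from left to right, is a 1,3-dipolar cycloaddition of a nitrone to an imine. This way round is one of two ways in which these two partners could add; calculation alone does not settle which way such partners take in an experiment. Note to self on the connections: C1-C4 forms, joining the vinyl-bearing carbon of the nitrone to the methylene end of the imine. O8-N5 forms, joining the nitrone oxygen to the imine nitrogen. C1-N2 drops to a single bond, and C4-N5 drops to a single bond. The product `C=C[C@H:1]1[CH2:4][N:5](COC)[O:8][N:2]1C` has a new five-membered ring in which O8 stands between N2 and N5. C1 is now a stereocentre bonded to C4, C4 is a ring methylene, and neither N2 nor O8 has a formal charge any more. Counted from the separated molecules: electronic energies, gas phase, geometries from B3LYP-D3(BJ)/def2-SVP throughout. The transition state computed for this step is the endo one. +6.7 kcal/mol: by so much this step's barrier moves from B3LYP-D3(BJ)/def2-SVP, 19.9 kcal/mol, to B3LYP-D3(BJ)/def2-TZVP, 26.6 kcal/mol. In its class, 65 steps computed alike, the same change comes to +5.2 kcal/mol in the median and to between +4.1 kcal/mol and +6.7 kcal/mol in eight of ten: this step lies at the upper edge of that span. What carries over to a next step computed alike is the barrier at B3LYP-D3(BJ)/def2-SVP plus the class's median, with an allowance of 1.5 kcal/mol, as an estimate of the barrier at B3LYP-D3(BJ)/def2-TZVP: of the steps counted, eight of ten or more bear that out. By themselves this step's two barriers differ by 6.7 kcal/mol; the sum with the median, 25.1 kcal/mol, is 1.5 kcal/mol off, within the allowance. This step is itself among the 65 steps counted.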